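The bonds to make and break come straight off the drawing, `C/[N:6]=[N+:3](\C)[N-:8]C.c1coc([C:7]#[CH:4])c1>>C[N:6]1[N:3](C)[N:8](C)[C:7](c2ccco2)=[CH:4]1`: N6-C4 and N8-C7 are new, and none is lost outright. As drawn, from left to right, this step is a 1,3-dipolar cycloaddition of an azimine to an alkyne.

The azimine is `C/[N:6]=[N+:3](\C)[N-:8]C`, an open chain of three nitrogens, N6, N3 and N8, and each of the three carries one methyl group. N6 is joined to N3 by a double bond and has no formal charge. N3, the middle atom, bears the formal plus charge, and N8, joined to N3 by a single bond, bears the formal minus charge. The alkyne is `c1coc([C:7]#[CH:4])c1`, with a furan ring on one end. C4 is the terminal carbon and carries one hydrogen. C7 is the inner carbon and carries the furan ring through the ring carbon next to the oxygen. C4 and C7 are joined by a triple bond.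

The two outer nitrogens are the atoms that bond to the alkyne: N6 pairs with C4, the carbon bearing hydrogen, and N8 pairs with C7, the carbon bearing the furan ring. N6-N3 drops to a single bond, and C4-C7 drops from a triple to a double bond. No bond of the furan ring changes, and the methyl groups stay on their nitrogens.

The product `C[N:6]1[N:3](C)[N:8](C)[C:7](c2ccco2)=[CH:4]1` has a new ring of three nitrogens and two carbons, closed by N6-C4 and N8-C7, with no formal charge on any atom. C4 now bears N6 and its hydrogen, and C7 bears N8 and the furan ring.

Electronic energies in the gas phase, barriers from the separated molecules; both levels on geometries from B3LYP-D3(BJ)/def2-SVP. This step's barrier is 19.2 kcal/mol at B3LYP-D3(BJ)/def2-SVP and 22.5 kcal/mol at B3LYP-D3(BJ)/def2-TZVP: it moves by +3.3 kcal/mol. For that change the class's median is +5.2 kcal/mol over 255 steps computed alike; eight of ten lie between +3.7 kcal/mol and +6.3 kcal/mol; this step lies under the lower end of that span. Add the class's median to a barrier at B3LYP-D3(BJ)/def2-SVP: in eight of ten or more of these steps the sum lay within 1.5 kcal/mol of the barrier at B3LYP-D3(BJ)/def2-TZVP; on a next step of the class allow for as much. On this step itself 19.2 kcal/mol with the median added gives 24.4 kcal/mol, 1.9 kcal/mol from the 22.5 kcal/mol at B3LYP-D3(BJ)/def2-TZVP: outside that allowance.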